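Start with the dipole, `Fc1ccc([C:9]#[N+:6][CH2-:2])cc1`. Its carbon C9 carries the para-fluorophenyl ring and is joined by a triple bond to N6, which bears the formal positive charge. N6 also holds the methylene carbon C2, which bears the formal negative charge and has only two hydrogens besides. The partner is `FC(F)(F)[CH:3]=[CH2:7]`. Its double bond joins C3, which bears the trifluoromethyl group and one hydrogen, to C7, a terminal methylene. Each molecule offers one carbon with a group on it, C9 and C3, and one carbon without, C2 and C7.

Which bonds can form? The ends of the dipole are C9 and C2, the ends of the alkene are C3 and C7, and two pairings are open. On the substituted carbon at substituted carbon path, the reaction as drawn is `Fc1ccc([C:9]#[N+:6][CH2-:2])cc1.FC(F)(F)[CH:3]=[CH2:7]>>Fc1ccc([C:9]2=[N:6][CH2:2][CH2:7][C@H:3]2C(F)(F)F)cc1`. C9-C3 forms there, and so does C2-C7. On the substituted carbon at unsubstituted carbon path, the reaction as drawn is `Fc1ccc([C:9]#[N+:6][CH2-:2])cc1.FC(F)(F)[CH:3]=[CH2:7]>>Fc1ccc([C:9]2=[N:6][CH2:2][C@H:3](C(F)(F)F)[CH2:7]2)cc1`. Here C9-C7 forms, and so does C2-C3. Each product holds a five-membered ring with one ring nitrogen. In the product of the substituted carbon at substituted carbon path, the trifluoromethyl group stands on the ring carbon next to the aryl-bearing one; in the other product, a methylene lies between these two ring carbons.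

What would one expect from the structures alone? The forecaster pictured the dipole as bent and carbene-like at C9. The forecaster reasoned that the highest occupied orbital of the ylide would have its largest lobe at C9. The forecaster thought that C7 would carry the larger coefficient in the empty orbital of the alkene. The forecaster assumed that the ylide would act as the donor and control the reaction. C9 should then bond to C7, and that pairing would place C2 at C3. The forecaster argued that the aryl-bearing C9 would also approach the terminal C7 more readily than the trifluoromethyl-bearing C3. The forecaster expected that the substituted carbon at unsubstituted carbon path would have the lower barrier. Unless something else is named, barriers are counted from the separated molecules and given in electronic energy, in the gas phase, at ωB97M-V/def2-TZVP//B3LYP-D3(BJ)/def2-SVP. On the two barriers, the blind forecast that the substituted carbon at unsubstituted carbon path would have the lower barrier does not hold: the barrier in electronic energy above the separated molecules at ωB97M-V/def2-TZVP//B3LYP-D3(BJ)/def2-SVP in the gas phase on the substituted carbon at substituted carbon path, 1.2 kcal/mol, and that on the substituted carbon at unsubstituted carbon path, 0.9 kcal/mol, are about the same.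

How far have the new bonds come when each path reaches its transition state? The bond orders are of Wiberg's kind, in the IAO basis and the charges are IAO charges, at B3LYP-D3(BJ)/def2-SVP. C9-C3 has made 18% of its change in bond order at the transition state of the substituted carbon at substituted carbon path, and C2-C7 has made 22% of its change in bond order. C2-C7 and C9-C3 are about equally far along at the transition state of the substituted carbon at substituted carbon path. Turning to the other path, C9-C7 has made 22% of its change in bond order at the transition state of the substituted carbon at unsubstituted carbon path, and C2-C3 has made 17% of its change in bond order. C9-C7 and C2-C3 are about equally far along at the transition state of the substituted carbon at unsubstituted carbon path. The transition state is early in both paths.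

Can the two barriers be told apart? The barrier in electronic energy above the separated molecules at ωB97M-V/def2-TZVP//B3LYP-D3(BJ)/def2-SVP in the gas phase of the substituted carbon at unsubstituted carbon path and that of the substituted carbon at substituted carbon path lie 0.3 kcal/mol apart, which counts as about the same. The substituted carbon at unsubstituted carbon path and the substituted carbon at substituted carbon path lie too close to name a winner.

What do the two transition states look like in their charges? Begin with the ends of the dipole: the two paths are about the same in the charge on C9 and the charge on C2, all at the transition state. The alkene carbons, C3 and C7, come next. One path shows C3 with a charge of -0.22 e at the transition state of the substituted carbon at substituted carbon path and C7 with a charge of -0.29 e. The other shows C7 with a charge of -0.27 e at the transition state of the substituted carbon at unsubstituted carbon path and C3 with a charge of -0.25 e.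

The energies that belong to the optimised geometries can be read beside these barriers: the barrier in electronic energy above the separated molecules at B3LYP-D3(BJ)/def2-SVP in the gas phase on the substituted carbon at substituted carbon path, -2.7 kcal/mol, and that on the substituted carbon at unsubstituted carbon path, -2.5 kcal/mol, are about the same.

And where do the two products lie against the starting molecules? The reaction energy in electronic energy between the separate, relaxed molecules of the two sides at ωB97M-V/def2-TZVP//B3LYP-D3(BJ)/def2-SVP in the gas phase on the substituted carbon at substituted carbon path, -79.4 kcal/mol, is higher than that on the substituted carbon at unsubstituted carbon path, -81.8 kcal/mol.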